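How high is the barrier for this rearrangement, and what does the top of the climb look like?

Let us start with what the forecaster had in hand, and what it lacked. It could see the two structures, the list of bonds that change, the level and the medium. It could see no number of the calculation. Here is the reaction, with the reacting atoms labelled: `N[O:2][C@@H:9](N)[CH2:8][CH3:3]>>N[O:2][CH2:8][C@@H:9](N)[CH3:3]`.

Read it from the left. C9 carries a hydrogen, an amino group and the oxygen O2, and the other neighbour of O2 is a nitrogen. C9 is joined to the methylene carbon C8, and C8 is joined to the methyl carbon C3. On the right, O2 is bonded to C8 and C3 is bonded to C9. C9 keeps its amino group and its hydrogen, and no hydrogen moves. So C9-C3 forms, C8-O2 forms, C8-C3 breaks and C9-O2 breaks: two bonds form and two break. The reacting atoms form a ring of four atoms at the transition state.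

The forecaster reasoned that this was a concerted double migration. The forecaster pictured both groups bridging C8 and C9 at once. The forecaster thought that the methyl carbon would have to span two carbons with a single orbital. The forecaster argued that a methyl group had no lone pair and would become pentacoordinate in the bridge. The oxygen bridge was expected to be cheaper, since it could use a lone pair. The forecaster reasoned that the two bridges had to form together, and that the methyl side would dominate the barrier.

The forecaster assumed that the two ends of the path would lie close in energy. The forecaster reasoned that such a symmetric exchange of bonds should give a central transition state. The forecaster pictured C3 nearly equidistant from C8 and C9. It expected C8-C3 to be slightly shorter than C9-C3 at that point.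

Now to the calculation, taking the energy first. Unless something else is named, an energy here is an electronic energy at ωB97M-V/def2-TZVP on geometries from B3LYP-D3(BJ)/def2-SVP in the gas phase, and a barrier is counted from the minimum at the reactant end of the path. For this exchange the calculation gives a 95.4 kcal/mol barrier in electronic energy above the minimum at the reactant end of the path at ωB97M-V/def2-TZVP//B3LYP-D3(BJ)/def2-SVP in the gas phase. The blind forecast of 62.0 kcal/mol for the barrier in electronic energy above the minimum at the reactant end of the path at ωB97M-V/def2-TZVP//B3LYP-D3(BJ)/def2-SVP in the gas phase came out 33.4 kcal/mol too low. Next comes a reaction energy of 7.7 kcal/mol in electronic energy between the minima at the two ends of the path at ωB97M-V/def2-TZVP//B3LYP-D3(BJ)/def2-SVP in the gas phase. At this level the two ends lie further apart in energy than the forecaster assumed.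

Now the geometry of the transition state, one bond at a time, beginning with the bond that the methyl carbon is reaching for. The optimised structure has C9-C3 measuring 2.23 Å at the transition state, with C9-C3 measuring 1.53 Å at the product end of the path as its final value. The blind forecast of 2.05 Å for C9-C3 at the transition state came out 0.18 Å too short.

Turn to the bond that the methyl carbon is leaving. Here the starting value is C8-C3 measuring 1.53 Å at the reactant end of the path, and next comes C8-C3 measuring 2.06 Å at the transition state. The forecast of 2.00 Å for C8-C3 came out 0.06 Å too short, which counts as a hit.

The remaining two sides of the ring belong to the oxygen. Its old bond appears as C9-O2 measuring 1.45 Å at the reactant end of the path, and then C9-O2 measuring 2.48 Å at the transition state. Its new bond appears as C8-O2 measuring 2.01 Å, with C8-O2 measuring 1.42 Å at the product end of the path at the close.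

A second measure helps at this point: by bond order is meant the Wiberg bond order in the IAO basis, by charge the IAO charge, at B3LYP-D3(BJ)/def2-SVP. The two old bonds carry a bond order of 0.43 for C8-C3 at the transition state and a bond order of 0.07 for C9-O2. The two new bonds carry a bond order of 0.27 for C9-C3 and a bond order of 0.32 for C8-O2. C9-O2 stands at 95% of its change in bond order, and C8-C3 stands at 58% of its change in bond order. C9-C3 stands at 27% of its change in bond order, and C8-O2 stands at 32% of its change in bond order.

Now the sequence of events. The path has a single stage, and along the path C9-O2 changes before C9-C3. Along the path C8-O2 lags behind C9-O2, and along the path C9-O2 changes before C8-C3.

Charge moves as well, and you can trace it on the two atoms that travel. Look at O2 with a charge of -0.36 e at the reactant end of the path, and then O2 with a charge of -0.59 e at the transition state. Look next at C3 with a charge of -0.38 e at the reactant end of the path, and then C3 with a charge of -0.50 e at the transition state.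

Finally, take the four bonds as one set. On average the four forming and breaking bonds stand at 53% of their change in bond order, with a synchronicity of 0.70 at the transition state. As for the overall shape, the blind forecast that the transition state would be central holds: the transition state is central.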